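In `N#CC[C:2]#[N+:1][S-:3].CC[CH:6]=[C:5](C)C>>CC[C@H:6]1[S:3][N:1]=[C:2](CC#N)[C:5]1(C)C`, which bonds have to be made and which broken?

As drawn, from left to right, this step is a 1,3-dipolar cycloaddition of a nitrile sulfide to an alkene.

You make two bonds, C2-C5 and S3-C6, and no drawn bond breaks outright. What happens to the multiple bonds? C2-N1 drops from a triple to a double bond, and C5-C6 drops to a single bond. What are you starting from? The nitrile sulfide is the chain C2, N1, S3, with a triple bond from C2 to N1 and a single bond from N1 to S3. It has a formal positive charge on N1 and a formal negative charge on S3, and C2 carries a methylene group that bears a cyano group. The alkene has C5 and C6 as its double-bonded carbons. Which end meets which carbon? S3 meets C6, which carries one hydrogen and an ethyl group, and C2 meets C5, which carries two methyl groups. What do you get? A five-membered ring of C2, N1, S3, C6 and C5, with both formal charges gone and C6 drawn as a stereocentre of one configuration.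

One level serves throughout, B3LYP-D3(BJ)/def2-SVP, and the energies are electronic; a barrier is counted from the separated molecules; a solvent model enters by single points alone, on the geometries optimised in the gas phase. From the gas phase to a conductor-like polarizable continuum model of toluene this step's barrier goes from 3.8 kcal/mol to 5.3 kcal/mol, and the shift is +1.5 kcal/mol. Among the steps counted for the class, 570 in all, the shift of the barrier has +1.4 kcal/mol as its median and +0.9 kcal/mol to +2.3 kcal/mol as the span of eight in ten; this step is one of the counted; it lies within that span. Should a further step of the class come up, add 1.4 kcal/mol to the value in the gas phase, and the result estimates that step's barrier in the conductor-like model of toluene; the margin that goes with the estimate is 0.9 kcal/mol, the farthest that the span runs from its median; the margin is on the shift alone, not on how true the continuum model is; more than half of the median shift is margin here (0.9 kcal/mol of 1.4 kcal/mol): the direction carries to a further step, the size much less so. On the present step 3.8 kcal/mol plus 1.4 kcal/mol comes out at 5.2 kcal/mol; computed in the conductor-like model of toluene, the barrier is 5.3 kcal/mol; the two lie 0.1 kcal/mol apart, inside the margin; with nothing added the gap would be 1.5 kcal/mol.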